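How high is the barrier for this azide and this alkyne, and how far does the number differ from one level of theory to another?

Let us begin with the structures as drawn: `COC(=O)[N:8]=[N+:9]=[N-:6].FC(F)(F)OC[C:5]#[CH:1]>>COC(=O)[n:8]1[n:9][n:6][c:5](COC(F)(F)F)[cH:1]1`. In the azide, N8 carries the ester group, N9 is the middle nitrogen and N6 is the terminal one. On the alkyne, C5 bears the methylene that links it to the trifluoromethoxy group, and C1 bears a hydrogen. The step drawn here, read from left to right, is a 1,3-dipolar cycloaddition of an azide to an alkyne. Two bonds form, N8-C1 and N6-C5. The product holds a five-membered ring of three nitrogens and two carbons.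

Your question has two parts: how high is the barrier at the level of the geometry, and what does each other level give? The saddle point and the minima on both sides were optimised at B3LYP-D3(BJ)/def2-SVP, and every other level here is a single point on those geometries. What follows is electronic energy at B3LYP-D3(BJ)/def2-SVP in the gas phase wherever nothing else is named, with each barrier counted from the separated molecules. For this step, the calculation finds a 12.2 kcal/mol barrier in electronic energy above the separated molecules at B3LYP-D3(BJ)/def2-SVP in the gas phase. The whole reaction comes with a reaction energy in electronic energy between the separate, relaxed molecules of the two sides at B3LYP-D3(BJ)/def2-SVP in the gas phase that comes to -70.2 kcal/mol.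

What happens when the dispersion term is left out? That level returns a 17.2 kcal/mol barrier in electronic energy above the separated molecules at B3LYP/def2-SVP//B3LYP-D3(BJ)/def2-SVP in the gas phase. On the product side stands a reaction energy in electronic energy between the separate, relaxed molecules of the two sides at B3LYP/def2-SVP//B3LYP-D3(BJ)/def2-SVP in the gas phase that comes to -64.8 kcal/mol. At B3LYP-D3(BJ)/def2-SVP, in electronic energy, the D3(BJ) dispersion term lowers the barrier, counted from the separated molecules, by 5.0 kcal/mol.

Now put the dispersion term back and change the basis set alone. This level yields an 11.3 kcal/mol barrier in electronic energy above the separated molecules at B3LYP-D3(BJ)/6-31G(d)//B3LYP-D3(BJ)/def2-SVP in the gas phase. For the reaction as a whole there is a reaction energy in electronic energy between the separate, relaxed molecules of the two sides at B3LYP-D3(BJ)/6-31G(d)//B3LYP-D3(BJ)/def2-SVP in the gas phase that comes to -71.8 kcal/mol. Set against B3LYP-D3(BJ)/def2-SVP, B3LYP-D3(BJ)/6-31G(d)//B3LYP-D3(BJ)/def2-SVP moves the barrier, counted from the separated molecules, by 0.9 kcal/mol, which counts as about the same, both in electronic energy in the gas phase.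

Another functional comes next, with two basis sets. Take the first of them. Here the step has a 17.1 kcal/mol barrier in electronic energy above the separated molecules at M06-2X/6-31G(d)//B3LYP-D3(BJ)/def2-SVP in the gas phase. Beside it stands a reaction energy in electronic energy between the separate, relaxed molecules of the two sides at M06-2X/6-31G(d)//B3LYP-D3(BJ)/def2-SVP in the gas phase that comes to -74.7 kcal/mol. Set against B3LYP-D3(BJ)/def2-SVP, M06-2X/6-31G(d)//B3LYP-D3(BJ)/def2-SVP raises the barrier, counted from the separated molecules, by 4.9 kcal/mol, both in electronic energy in the gas phase.

What does the second basis set give? The calculation arrives at a 19.1 kcal/mol barrier in electronic energy above the separated molecules at M06-2X/6-311+G(d,p)//B3LYP-D3(BJ)/def2-SVP in the gas phase. The reaction then shows a reaction energy in electronic energy between the separate, relaxed molecules of the two sides at M06-2X/6-311+G(d,p)//B3LYP-D3(BJ)/def2-SVP in the gas phase that comes to -68.4 kcal/mol. Set against B3LYP-D3(BJ)/def2-SVP, M06-2X/6-311+G(d,p)//B3LYP-D3(BJ)/def2-SVP raises the barrier, counted from the separated molecules, by 6.9 kcal/mol, both in electronic energy in the gas phase.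

One level remains, a third functional with a basis set of its own. It delivers a 15.8 kcal/mol barrier in electronic energy above the separated molecules at PBE0-D3(BJ)/def2-TZVP//B3LYP-D3(BJ)/def2-SVP in the gas phase. For the full step we have a reaction energy in electronic energy between the separate, relaxed molecules of the two sides at PBE0-D3(BJ)/def2-TZVP//B3LYP-D3(BJ)/def2-SVP in the gas phase that comes to -72.4 kcal/mol. Set against B3LYP-D3(BJ)/def2-SVP, PBE0-D3(BJ)/def2-TZVP//B3LYP-D3(BJ)/def2-SVP raises the barrier, counted from the separated molecules, by 3.6 kcal/mol, both in electronic energy in the gas phase.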